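`C1C[C:8](=[O+:2][O-:6])C1.N#Cc1ccc(C[SH:9])cc1`

C8 is a carbon of a four-membered carbon ring, and it stands doubly bonded to O2, the middle atom of a three-atom chain that ends in O6. In the drawing, O2 carries the formal plus charge and O6 the formal minus charge. S9 is the sulfur of a thiol: it carries H9 and a benzylic methylene group, and the benzene ring beyond that methylene group has a cyano group at the para position.

The reaction as drawn is `C1C[C:8](=[O+:2][O-:6])C1.N#Cc1ccc(C[SH:9])cc1>>N#Cc1ccc(C[S:9][C:8]2([O:2][OH:6])CCC2)cc1`.

The step drawn here, read from left to right, is an addition of the S-H bond of a single thiol molecule across a carbonyl oxide, computed in the gas phase.

On the left stand two separate molecules, the carbonyl oxide `[O-:6][O+:2]=[C:8]1CCC1` and the thiol `N#Cc1ccc(C[SH:9])cc1`; on the right stands one molecule, `N#Cc1ccc(C[S:9][C:8]2([O:2][OH:6])CCC2)cc1`. Two bonds are new on the product side: C8-S9 joins the sulfur to the ring carbon, and O6-H9 puts the thiol's hydrogen on the end oxygen. One bond is gone: S9-H9 breaks. C8-O2 drops to a single bond, and the product is drawn with no formal charge on any atom. In the product, C8 is a ring carbon that bears both the sulfur S9 and the oxygen O2, and the chain from O2 through O6 to H9 is a hydroperoxy group. S9 is now the sulfur of a sulfide, bonded to C8 and to the benzylic methylene group.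

Both reaction energies are differences between the separate, relaxed molecules of the two sides, product side less reactant side; throughout this class two molecules become one; energies, geometries and harmonic frequencies alike come from B3LYP-D3(BJ)/def2-SVP, gas phase; each species counts as an ideal gas at 1 atm, 298.15 K; what is called the entropy term is minus the temperature times the change of entropy: plus where entropy is lost, minus where it is gained. In electronic energy the reaction energy is -50.1 kcal/mol, in free energy -32.4 kcal/mol: this step's correction comes to +17.7 kcal/mol. +13.9 kcal/mol is the entropy term by itself: two freely moving molecules have become one, which trades translation and rotation for vibration; the remaining +3.8 kcal/mol of the correction comes from zero-point energy and thermal enthalpy. Across all classes, over 30,148 computed steps in which two molecules become one (none larger than 28 non-hydrogen atoms), +18.1 kcal/mol is the median correction, and from +16.0 kcal/mol to +19.8 kcal/mol lie four in five; without a class to go by, the rule by the count of molecules gives the estimate: the electronic reaction energy plus 18.1 kcal/mol, with a margin of 2.1 kcal/mol. The margin is too narrow for some kinds of joining, though, whose correction is only about 15 kcal/mol. +17.8 kcal/mol is the median correction of 92 counted steps of this one class; four in five of them lie from +17.0 kcal/mol to +19.1 kcal/mol; the step told here stands inside that range. The class's rule gives a further step's reaction energy in free energy as its electronic reaction energy plus 17.8 kcal/mol, and its margin is 1.3 kcal/mol, that range's farthest reach from its median, which covers at least four in five of the counted steps; such a margin covers the correction alone and says nothing of how accurate either reaction energy is. On this step, by the count of molecules alone, -50.1 kcal/mol plus 18.1 kcal/mol gives -32.0 kcal/mol, which lies 0.4 kcal/mol from the computed -32.4 kcal/mol: inside the count's margin of 2.1 kcal/mol. By the class's median, -50.1 kcal/mol plus 17.8 kcal/mol, the estimate for this step is -32.3 kcal/mol: a gap of 0.1 kcal/mol to the computed -32.4 kcal/mol, inside the class's margin of 1.3 kcal/mol; on this step the class's rule is the closer of the two.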